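For the step `C[C:9](C)([CH:1]=O)[CH2:7]O>>C[C:9](C)=[CH:7]O.O=[CH2:1]`, how far does the barrier differ from one level of theory to another on the same set of optimised structures?

The bonds to be made and broken are these: C1-H7 forms, C7-H7 breaks and C9-C1 breaks, while C9-C7 rises to a double bond. The drawn reactant shows what this asks of the atoms. C9 carries two methyl groups, C1 and C7; C1 is double-bonded to oxygen, and C7 carries a hydroxyl group and, among its hydrogens, H7. So H7 passes from C7 to C1, and one molecule becomes two. One product keeps C9 with its two methyl groups and C7 with its hydroxyl group; the other is C1 with its oxygen, now carrying the former H7. At the saddle point the reacting atoms C1, H7, C7 and C9 form a ring of four atoms.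

The saddle point and the minima on both sides of it were optimised at B3LYP-D3(BJ)/def2-SVP in gas phase. Every other level in this answer is a single point on those optimised structures. Three questions are open. What does going to each other level do to the barrier? How high is the barrier at each level? What is the reaction energy at each level?

For all that comes now, barriers are counted from the minimum at the reactant end of the path; unless something else is named they are given in electronic energy, in the gas phase, at B3LYP-D3(BJ)/def2-SVP.

The shifts come first. The first of the other levels keeps the basis set of the geometry's own level. In electronic energy in the gas phase, the change from B3LYP-D3(BJ)/def2-SVP to B3LYP/def2-SVP//B3LYP-D3(BJ)/def2-SVP moves the barrier, counted from the minimum at the reactant end of the path, by 0.2 kcal/mol, which counts as about the same. The remaining two levels share a second basis set and differ from each other in name of functional. For the first of these, in electronic energy in the gas phase, the change from B3LYP-D3(BJ)/def2-SVP to M06-2X/def2-TZVP//B3LYP-D3(BJ)/def2-SVP raises the barrier, counted from the minimum at the reactant end of the path, by 4.5 kcal/mol. For the second, in electronic energy in the gas phase, the change from B3LYP-D3(BJ)/def2-SVP to ωB97M-V/def2-TZVP//B3LYP-D3(BJ)/def2-SVP raises the barrier, counted from the minimum at the reactant end of the path, by 4.5 kcal/mol.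

Now the barriers themselves, in the same order. The geometry's own level starts the list, with a barrier in electronic energy above the minimum at the reactant end of the path at B3LYP-D3(BJ)/def2-SVP in the gas phase that comes to 65.2 kcal/mol. Next stands a barrier in electronic energy above the minimum at the reactant end of the path at B3LYP/def2-SVP//B3LYP-D3(BJ)/def2-SVP in the gas phase that comes to 65.0 kcal/mol. The third entry is a barrier in electronic energy above the minimum at the reactant end of the path at M06-2X/def2-TZVP//B3LYP-D3(BJ)/def2-SVP in the gas phase that comes to 69.6 kcal/mol. The list closes with a barrier in electronic energy above the minimum at the reactant end of the path at ωB97M-V/def2-TZVP//B3LYP-D3(BJ)/def2-SVP in the gas phase that comes to 69.7 kcal/mol.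

What separates the two ends of the path, the one molecule and the two products? The geometry's own level gives a reaction energy of 21.1 kcal/mol in electronic energy between the minima at the two ends of the path at B3LYP-D3(BJ)/def2-SVP in the gas phase. Next stands a reaction energy of 20.3 kcal/mol in electronic energy between the minima at the two ends of the path at B3LYP/def2-SVP//B3LYP-D3(BJ)/def2-SVP in the gas phase. The third entry is a reaction energy of 22.8 kcal/mol in electronic energy between the minima at the two ends of the path at M06-2X/def2-TZVP//B3LYP-D3(BJ)/def2-SVP in the gas phase. The list closes with a reaction energy of 23.5 kcal/mol in electronic energy between the minima at the two ends of the path at ωB97M-V/def2-TZVP//B3LYP-D3(BJ)/def2-SVP in the gas phase.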